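At the reactant end of the path stand two partners, `C[C:5]#[N+:1][O-:8]` and `CS(=O)(=O)/[N:9]=[CH:4]/C`, and the step as drawn runs `C[C:5]#[N+:1][O-:8].CS(=O)(=O)/[N:9]=[CH:4]/C>>CS(=O)(=O)[N:9]1[C:5](C)=[N:1][O:8][C@@H:4]1C`. As drawn, from left to right, this step is a 1,3-dipolar cycloaddition of a nitrile oxide to an imine.

Read from left to right, the drawing settles which atoms are bonded. In the nitrile oxide, C5 carries a methyl group and is joined by a triple bond to N1, which bears a formal positive charge; N1 is joined by a single bond to O8, which bears a formal negative charge. In the imine, N9 carries a methanesulfonyl group and is joined by a double bond to C4, and C4 carries a methyl group and one hydrogen. The drawing shows no bond yet between the two partners.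

Two bonds form between them, C5-N9 and O8-C4. N9-C4 drops to a single bond, and C5-N1 is drawn triple on the left and double on the right. In the drawn product, N1, C5, N9, C4 and O8 make up a five-membered ring, the methanesulfonyl group stays on N9, and the formal charges on N1 and O8 are gone. The drawing alone leaves open how the energy runs between these two ends and how the changes in the bonds are spaced along the path; those are matters for the calculation.

Two conventions apply from here on. Unless the sentence names something else, read every energy as electronic energy at B3LYP-D3(BJ)/def2-SVP in the gas phase and every barrier as measured from the complex of the two partners. Bond orders are Wiberg bond orders in the IAO basis.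

The natural place to begin is the summit of the energy profile. Where does the transition state lie? The transition state lies at 44% of the stretch of the path in which the bonds change. There, the pairs to look at are C5 with N9 and O8 with C4: the point at 44% of the stretch of the path in which the bonds change has an electronic energy at B3LYP-D3(BJ)/def2-SVP in the gas phase of 16.2 kcal/mol above the complex of the two partners, with 2.12 Å for C5-N9 (bond order 0.29), 2.05 Å for O8-C4 (0.33). The height of that point is the barrier of the step, and the calculation gives a barrier of 16.2 kcal/mol in electronic energy above the complex of the two partners at B3LYP-D3(BJ)/def2-SVP in the gas phase. Beside it stands a barrier of 17.3 kcal/mol in electronic energy above the complex of the two partners at ωB97M-V/def2-TZVP//B3LYP-D3(BJ)/def2-SVP in the gas phase.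

How far have the two forming bonds come at the transition state? Early or late is judged here by the bond orders: on average the two forming bonds have come 32% of their way at the transition state (early under 40%, late over 60%), which makes it early; the place on the way, in per cent of the stretch, is a second measure. Do C5-N9 and O8-C4 change one after the other, or together? Along the path O8-C4 and C5-N9 change together. Along the path the bonds change in one stage.

Then the pair C5-N9 and O8-C4 comes up again: the point at 97% of the stretch of the path in which the bonds change has an electronic energy at B3LYP-D3(BJ)/def2-SVP in the gas phase of 19.0 kcal/mol below the complex of the two partners, with 1.52 Å for C5-N9 (bond order 0.95), 1.51 Å for O8-C4 (0.87). From the point at 97% of that stretch the energy has 6.8 kcal/mol yet to fall to the minimum at the product end of the path. The calculation assigns the step a -25.8 kcal/mol reaction energy in electronic energy between the minima at the two ends of the path at B3LYP-D3(BJ)/def2-SVP in the gas phase.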